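`O=[C:9]=[C:2](F)F.CCOC(=O)[C:4]#[CH:6]`

Two fluorine atoms sit on C2 and an oxygen on its neighbour C9 in one partner; in the other, an ethyl ester group sits on C4 and a hydrogen on its neighbour C6. The reaction as drawn is `O=[C:9]=[C:2](F)F.CCOC(=O)[C:4]#[CH:6]>>CCOC(=O)[C:4]1=[CH:6][C:2](F)(F)[C:9]1=O`. As drawn, from left to right, this step is a [2+2] cycloaddition of a ketene with an alkyne to a cyclobutenone.

Two bonds form, C2-C6 and C9-C4. The carbon bearing the fluorine atoms joins the carbon bearing the hydrogen, and the carbon bearing the oxygen joins the carbon bearing the ester group. C2-C9 drops to a single bond. C4-C6, a triple bond on the left, is drawn as a double bond on the right. Read round the new ring, the atoms run C2, C6, C4, C9. The product is drawn with a ring of four carbon atoms. The carbon-oxygen double bond is drawn on both sides of the arrow, the two fluorine atoms stay on one ring carbon, and the ester group stays on another. The ester group is attached through its carbonyl carbon, and none of its own bonds is drawn as changing. One arrow links the two sides, and the drawing leaves open how the two new bonds divide the path between them.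

Throughout, unless the sentence names something else, read every energy as electronic energy at B3LYP-D3(BJ)/def2-SVP in the gas phase and every barrier as measured from the complex of the two partners. The bond orders are of Wiberg's kind, in the IAO basis.

Where does the transition state lie on the path? The transition state comes at 16% of the stretch of the path in which the bonds change. The atom pairs to watch there are C9 with C4 and C2 with C6. The point at 16% of the stretch of the path in which the bonds change has an electronic energy at B3LYP-D3(BJ)/def2-SVP in the gas phase of 12.9 kcal/mol above the complex of the two partners, with 2.80 Å for C2-C6 (bond order 0.11), 1.97 Å for C9-C4 (0.34). The transition state carries a barrier of 12.9 kcal/mol in electronic energy above the complex of the two partners at B3LYP-D3(BJ)/def2-SVP in the gas phase. Beside that figure stands a barrier of 15.2 kcal/mol in electronic energy above the complex of the two partners at ωB97M-V/def2-TZVP//B3LYP-D3(BJ)/def2-SVP in the gas phase.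

Is this transition state early or late? Early or late is judged here by the bond orders: on average the two forming bonds have come 22% of their way at the transition state (early under 40%, late over 60%), which makes it early; the place on the way, in per cent of the stretch, is a second measure. Which of the two forming bonds has come further there? At the transition state, C9-C4 is further along than C2-C6. Do C2-C6 and C9-C4 change together or one after the other? Along the path C2-C6 lags behind C9-C4. At what place on the path does each bond stand midway through its change? C9-C4 reaches half of its change at 20% of the stretch of the path in which the bonds change, and C2-C6 reaches half of its change at 62% of that stretch. The path runs in two stages through a single transition state, with no minimum between them.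

The atoms to look at once more are C2 and C6, beside C9 and C4. The point at 50% of the stretch of the path in which the bonds change has an electronic energy at B3LYP-D3(BJ)/def2-SVP in the gas phase of 5.3 kcal/mol above the complex of the two partners, with 2.51 Å for C2-C6 (bond order 0.38), 1.55 Å for C9-C4 (0.81). The path goes on beyond the point at 50% of that stretch: the energy there is still 72.2 kcal/mol above the minimum at the product end of the path. The step comes out with a -66.9 kcal/mol reaction energy in electronic energy between the minima at the two ends of the path at B3LYP-D3(BJ)/def2-SVP in the gas phase.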